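`C[C@:6](C(F)(F)C(F)(F)F)([CH2:1][CH:3]=[CH2:9])[CH:2]=[CH2:8]>>C/[C:6](C(F)(F)C(F)(F)F)=[CH:2]\[CH2:8][CH2:9][CH:3]=[CH2:1]`

`C[C@:6](OC(F)(F)F)([CH2:1][CH:3]=[CH2:9])[CH:2]=[CH2:8]>>C/[C:6](OC(F)(F)F)=[CH:2]\[CH2:8][CH2:9][CH:3]=[CH2:1]`

The two reactions drawn here belong to one class: read from left to right, each is a Cope rearrangement.

The pentafluoroethyl member and the trifluoromethoxy member share one reacting framework: a chain of six carbon atoms running C9, C3, C1, C6, C2, C8, with a double bond at each end, C9-C3 and C2-C8. C6 is a quaternary stereocentre, bound to a methyl group, to the allyl unit through C1, to the vinyl unit through C2, and to the group that varies. In both reactions C9-C8 forms and C1-C6 breaks. In the same step C3-C1 rises to a double bond, C6-C2 rises to a double bond, C9-C3 drops to a single bond and C2-C8 drops to a single bond. The one group that is changed stands directly on C6, an atom of the breaking bond. In the pentafluoroethyl member, C6 is bound to carbon, in a two-carbon chain bearing five fluorine atoms. In the trifluoromethoxy member, C6 is bound to oxygen, and that oxygen carries a carbon with three fluorine atoms. Each product is an open-chain diene with a terminal double bond at its C1 end. At its other end, C6 is now an alkene carbon that keeps the methyl group and the varied group.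

Electronic energy and the gas phase apply to every barrier here; two barriers that lie 1.0 kcal/mol or less apart count as too close to call; no structure is optimised anew for either level: the geometries are those of B3LYP-D3(BJ)/def2-SVP; either member's barrier starts from the reactant at its lowest located minimum.

At B3LYP-D3(BJ)/def2-SVP one finds a barrier of 27.7 kcal/mol for the pentafluoroethyl member and of 32.5 kcal/mol for the trifluoromethoxy member; between the two lies a gap of 4.8 kcal/mol, the pentafluoroethyl member being the lower.

For the pentafluoroethyl member the barrier at B3LYP-D3(BJ)/def2-TZVP is 27.3 kcal/mol, for the trifluoromethoxy member it is 32.5 kcal/mol: the pentafluoroethyl member has the lower barrier, by 5.2 kcal/mol.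

The pentafluoroethyl member's barrier moves by -0.4 kcal/mol from B3LYP-D3(BJ)/def2-SVP to B3LYP-D3(BJ)/def2-TZVP, the trifluoromethoxy member's by 0.0 kcal/mol: the gap (the trifluoromethoxy member's barrier less the pentafluoroethyl member's) goes from +4.8 kcal/mol to +5.2 kcal/mol and so moves by 0.4 kcal/mol.

For the 254 pairs counted in this class, which 197 reactions make up, the median size of a barrier's move is 0.4 kcal/mol, that of a gap's move 0.3 kcal/mol; 0.6 kcal/mol or less is the move of eight gaps in ten; the order that is called at B3LYP-D3(BJ)/def2-SVP, in 154 pairs, stands at B3LYP-D3(BJ)/def2-TZVP in 144, is turned round in none and is too close to call in 10; this pair is among those counted.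

Should a further pair of this class come up, the gap at B3LYP-D3(BJ)/def2-TZVP is estimated as the gap at B3LYP-D3(BJ)/def2-SVP, plus or minus 0.6 kcal/mol in eight cases of ten; a single barrier moves further, though by less than twice as much: 0.4 kcal/mol in the median against 0.3 kcal/mol; none of these numbers says how accurate either level is.

This pair's gap moves by 0.4 kcal/mol, within the allowance of 0.6 kcal/mol; the order of the two holds, with the pentafluoroethyl member the lower at B3LYP-D3(BJ)/def2-SVP as at B3LYP-D3(BJ)/def2-TZVP.

How often such an estimate holds was counted on some computed cases of the class; for further cases it may hold less often.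

The barriers are better taken from ωB97M-V/def2-TZVP, which on the same geometries gives 39.5 kcal/mol for the trifluoromethoxy member and 34.7 kcal/mol for the pentafluoroethyl member.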